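The forecaster saw the reaction `c1cc2CN(C(c3[c:3]([cH:4][c:9](O)c(-n4ccc5cc(ccc45)C)c3)[O:1][CH2:7][CH:2]=[CH2:5])=O)Cc2cc1>>N1(Cc2c(cccc2)C1)C(C1=CC(n2ccc3cc(C)ccc23)=[C:9]([C@H:4]([C:3]1=[O:1])[CH2:5][CH:2]=[CH2:7])O)=O` and the bonds that change, and it saw no number of the calculation. The change drawn is a Claisen shift of an allyl aryl ether.

In the reactant an allyl chain is joined through C7 to O1, and O1 sits on the ring carbon C3. The ring carbon C4 bears a hydrogen and lies between C3 and C9, and C9 carries a hydroxyl group. The ring also carries an amide group on the carbon next to C3 and an indole group, bonded through its nitrogen, on the carbon next to C9. In the product C5-C4 forms at the terminal carbon C5 and C7-O1 breaks. O1-C3 becomes a double bond, C2-C7 becomes double, and C5-C2 turns into a single bond. C4 carries both its hydrogen and the allyl chain in the product.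

From these structures the forecaster reasoned that the main cost of the step would be the loss of the aromatic ring, and that the carbonyl at C3 would repay it only in part. It argued that the hydroxyl group on C9 should donate electron density into C4, and that the amide carbonyl should favour the new carbonyl at C3. Both effects should lower the barrier slightly. The forecaster judged that a twisted amide would lose part of any stabilising contact in the reactant, and that the remote indole group should have little effect. The forecaster concluded that the barrier should lie slightly below that of the parent ether. The forecaster pictured a somewhat dissociative transition state, in which the carbon-oxygen bond would be stretched and the new carbon-carbon bond would be long. It reasoned that the donor-rich ring should favour slightly earlier carbon-carbon contact, and that cleavage should remain in front of bond formation. It expected the breaking bond to be the shorter of the two.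

Behind the energies and coordinates stands a neural network potential named OrbMol v2. Barriers start from the reactant-side minimum, as gas-phase electronic energy. The computation shows a 34.8 kcal/mol barrier. The blind guess of 35.5 kcal/mol for the barrier came out 0.7 kcal/mol too high. The step as drawn carries a reaction energy of 7.6 kcal/mol from start to end of the path. The barrier rests on one initial conformer.

Wiberg bond orders were taken from GFN2-xTB. The two bonds drawn as forming and breaking show C5-C4 with a bond order of 0.35 at the saddle and C7-O1 with a bond order of 0.33. Around the ring stand C3-C4 with a bond order of 1.21, C4-C9 with a bond order of 1.22 and O1-C3 with a bond order of 1.41. The allyl chain has C2-C7 with a bond order of 1.47 and C5-C2 with a bond order of 1.47.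

The carbon-oxygen bond shows C7-O1 at 1.44 Å at the reactant end and a C7-O1 distance of 2.06 Å in the transition state. The guess of 2.12 Å for C7-O1 was 0.06 Å too long. The new carbon-carbon bond shows C5-C4 measuring 1.56 Å at the product end of the path and a C5-C4 distance of 2.16 Å in the transition state. The guess of 2.30 Å for C5-C4 turned out 0.14 Å too long. The potential was fitted to ωB97M-V/def2-TZVPD. A correction fitted to DFT on like steps lowered the energy of the saddle point by three tenths of a kcal/mol.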